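The question is how the step `Clc1ccc([N:3]=[N+:5]=[N-:1])cc1.FC(F)(F)C[C:8]#[CH:7]>>FC(F)(F)C[c:8]1[n:1][n:5][n:3](-c2ccc(Cl)cc2)[cH:7]1` runs: which bonds change, how high the barrier stands and what the transition state looks like.

The forecaster could see the two structures, the bonds that change, the level, the medium and what was asked; it could see no number of the calculation. As drawn, from left to right, this step is a 1,3-dipolar cycloaddition of an azide to an alkyne. Partner A is `[N-:1]=[N+:5]=[N:3]c1ccc(Cl)cc1`, which bears N1, N3 and N5, and partner B is `[CH:7]#[C:8]CC(F)(F)F`, which bears C7 and C8. The azide chain is attached to a chlorophenyl ring through N3, and N1 is its free end. In the alkyne, C7 carries a hydrogen and C8 carries the trifluoroethyl group. Two bonds form as drawn: N3-C7 and N1-C8. The drawn product holds a five-membered ring.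

The forecaster reasoned that both linear partners would have to bend considerably on the way to the transition state. It reasoned that the gap between the frontier orbitals of a neutral azide and an unactivated alkyne would be wide. The forecaster judged that the trifluoroethyl group would pull only weakly through its methylene spacer. It judged that the chlorine on the ring would tune the azide only mildly. The forecaster concluded that the barrier should be typical of an unactivated thermal case. For the two new bonds the forecaster expected N3-C7 at the terminal carbon to be the shorter and N1-C8 at the substituted carbon to be the longer. It reasoned that N1 would be the less polarized end of the azide. Both distances should stay short of a full bond. The forecaster concluded that the transition state would sit midway along the path.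

Three questions remain for the calculation: the geometry of the transition state, the energy needed to reach it and the electronic state of the reacting atoms.

The geometry comes up at once. The path has a single stage, and its transition state carries a single imaginary frequency of 387i cm-1. The optimised structure has N3-C7 measuring 2.20 Å at the transition state. The forecast of 2.15 Å for N3-C7 turned out 0.05 Å too short, which counts as a hit. The second new bond shows N1-C8 measuring 2.17 Å, and the forecast of 2.25 Å for N1-C8 turned out 0.08 Å too long, which counts as a hit. The path finishes with N3-C7 measuring 1.36 Å at the product end of the path and N1-C8 measuring 1.37 Å. Within the imaginary mode, N3-C7 makes up 36% of the stretching of the two forming bonds in the imaginary mode, and N1-C8 makes up 64% of the stretching of the two forming bonds in the imaginary mode.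

Now the energies. Unless something else is named, an energy here is an electronic energy at B3LYP-D3(BJ)/def2-TZVP on geometries from B3LYP-D3(BJ)/def2-SVP in the gas phase and a barrier is counted from the separated molecules. The frontier orbitals of the first partner are the HOMO of partner A at -6.4 eV at B3LYP-D3(BJ)/def2-SVP and the LUMO of partner A at -1.3 eV at B3LYP-D3(BJ)/def2-SVP. Those of the second partner are the HOMO of partner B at -7.9 eV at B3LYP-D3(BJ)/def2-SVP and the LUMO of partner B at 0.5 eV at B3LYP-D3(BJ)/def2-SVP. Across the two pairings, the gap from the HOMO of partner B to the LUMO of partner A at B3LYP-D3(BJ)/def2-SVP, 6.6 eV, is smaller than the gap from the HOMO of partner A to the LUMO of partner B at B3LYP-D3(BJ)/def2-SVP, 6.9 eV. The cost of reaching the transition state can then be split between the partners. The 18.6 kcal/mol of electronic energy to distort partner A, the 7.6 kcal/mol of electronic energy to distort partner B and the electronic interaction energy of -12.6 kcal/mol between them add up to the barrier of 13.6 kcal/mol in electronic energy above the separated molecules at B3LYP-D3(BJ)/def2-SVP in the gas phase. Of the two distortions, the electronic distortion energy of partner B at B3LYP-D3(BJ)/def2-SVP in the gas phase, 7.6 kcal/mol, is smaller than that of partner A, 18.6 kcal/mol. The answer to the question of height is a barrier that comes to 16.8 kcal/mol in electronic energy above the separated molecules at B3LYP-D3(BJ)/def2-TZVP//B3LYP-D3(BJ)/def2-SVP in the gas phase. The blind forecast of 25.0 kcal/mol for the barrier in electronic energy above the separated molecules at B3LYP-D3(BJ)/def2-TZVP//B3LYP-D3(BJ)/def2-SVP in the gas phase turned out 8.2 kcal/mol too high. Across the whole step the calculation gives a -65.5 kcal/mol reaction energy in electronic energy between the separate, relaxed molecules of the two sides at B3LYP-D3(BJ)/def2-TZVP//B3LYP-D3(BJ)/def2-SVP in the gas phase.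

The last question concerns the electrons and bonds at the transition state. By bond order is meant the Wiberg bond order in the IAO basis, by charge the IAO charge, at B3LYP-D3(BJ)/def2-SVP. The two partners carry a net charge of -0.02 e on partner A at the transition state and a net charge of 0.02 e on partner B at the transition state. At the azide end, the reacting nitrogen N3 has a charge of -0.24 e on N3 at the reactant end of the path and a charge of -0.17 e on N3 at the transition state. The terminal carbon C7 has a charge of -0.20 e on C7 at the reactant end of the path and a charge of -0.17 e on C7 at the transition state. Inside the partners, the calculation has a bond order of 2.12 for N5-N1 and a bond order of 2.54 for C7-C8. How far have the new bonds come? They stand at a bond order of 0.27 for N3-C7 and a bond order of 0.30 for N1-C8. On average the two forming bonds stand at 22% of their change in bond order, and N1-C8 and N3-C7 are about equally far along at the transition state. The computed structure also has a synchronicity of 0.99 at the transition state. The blind forecast that the transition state would be central does not hold: this is an early transition state.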